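What happens to the atoms when this diazirine gives off its nitrogen, and how high is the barrier of that step?

The groups on the reacting atoms can be read straight from the drawing: `CC(C)OC[C@@:7]1([Cl:2])[N:5]=[N:3]1>>CC(C)OC[C:7][Cl:2].[N:5]#[N:3]`.

As drawn, from left to right, this step is a loss of dinitrogen from a diazirine to a carbene.

Let us take the reactant atom by atom. C7 is a ring carbon with four bonds and no hydrogen. Two of these bonds go to the ring nitrogens, N5 and N3. The third goes to the chlorine, Cl2. The fourth goes to a methylene carbon with two hydrogens. That methylene carries an ether oxygen, and the oxygen carries an isopropyl group with its two methyl groups. None of the atoms of this chain bears a label, and as drawn the chain comes through the step unchanged.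

The ring has three atoms: one carbon and two nitrogens. N5 and N3 are bonded to C7 and to each other, by a double bond, and they carry nothing else. The drawing shows no formal charge on any atom, and the reactant is a single molecule.

Now the changes. C7-N5 breaks and C7-N3 breaks, so the ring opens. Two bonds break here, and no bond forms between atoms that were apart. N5-N3 rises to a triple bond, and the two nitrogens end up as dinitrogen, `N#N`. What is new on the other side is C7: it now bears two substituents, Cl2 and the methylene carbon, and neither nitrogen. This is the carbene centre of `CC(C)OC[C]Cl`.

Counted from the reactant at its lowest located minimum; in this class one molecule passes through the saddle point; all at B3LYP-D3(BJ)/def2-SVP in the gas phase, the geometries and harmonic frequencies too. Added here is the change in zero-point energy, the energy that a molecule's vibrations keep even at absolute zero. This reaction's barrier: 34.8 kcal/mol in electronic energy, 32.3 kcal/mol with zero-point energy; the correction is -2.5 kcal/mol. 53 reactions of the class are counted: their median correction is -2.0 kcal/mol, and four of five run from -2.4 kcal/mol to -1.7 kcal/mol. Taking 2.0 kcal/mol off the electronic barrier of each of these reactions gave the one with zero-point energy to within 0.4 kcal/mol in at least four cases in five: the margin to keep. 34.8 kcal/mol less 2.0 kcal/mol leaves 32.8 kcal/mol; computed: 32.3 kcal/mol; the gap, 0.5 kcal/mol, lies outside the margin.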